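In the drawn reaction `[CH:4]#[N+:7][O-:6].CC[C:8]#[C:3]C>>CC[c:8]1[o:6][n:7][cH:4][c:3]1C`, C4 of the nitrile oxide `[CH:4]#[N+:7][O-:6]` bears a hydrogen, while C3 of the alkyne `C[C:3]#[C:8]CC` bears a methyl group and C8 bears an ethyl group. Two bonds form, C4-C3 and O6-C8. The second member, `[O-:6][N+:7]#[C:4]C1CC1`, carries a cyclopropyl group on C4 in place of that hydrogen, and its alkyne partner stays as drawn. The change sits directly on an atom that gains a bond, and nothing else differs between the two reactions.

From these structures alone, a forecaster expected the cyclopropyl group to act on the barrier in two ways. The group would stand next to the forming C4-C3 bond, and the methyl group on C3 would be brought toward it as the ring closes. The parent with its bare hydrogen would meet no such contact. The forecaster reasoned that the cyclopropyl group would also stabilize the dipole in its ground state through its bent bonds, and that the parent would stay the more reactive dipole. Both effects were expected to point toward the hydrogen member. The forecaster concluded that the hydrogen member should have the lower barrier, and it guessed a definite size for the gap to the cyclopropyl member.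

The setting, unless another is named: electronic energy, ωB97M-V/def2-TZVP//B3LYP-D3(BJ)/def2-SVP, the gas phase, with a barrier measured from the separated molecules. The blind forecast that the hydrogen member would have the lower barrier does not hold: the barrier in electronic energy above the separated molecules at ωB97M-V/def2-TZVP//B3LYP-D3(BJ)/def2-SVP in the gas phase for the cyclopropyl member, 16.1 kcal/mol, is lower than that for the hydrogen member, 17.7 kcal/mol. On the size of the gap, the blind forecast of 1.7 kcal/mol for the gap by which the hydrogen member would lie below the other, both barriers taken in electronic energy above the separated molecules at ωB97M-V/def2-TZVP//B3LYP-D3(BJ)/def2-SVP in the gas phase, came out 3.3 kcal/mol too large. In the calculation, with the group on C4 exchanged, the barrier in electronic energy above the separated molecules at ωB97M-V/def2-TZVP//B3LYP-D3(BJ)/def2-SVP in the gas phase of the cyclopropyl member lies 1.6 kcal/mol below that of the hydrogen member. The two barriers can also be set side by side at the level of the geometries: the barrier in electronic energy above the separated molecules at B3LYP-D3(BJ)/def2-SVP in the gas phase for the cyclopropyl member, 12.1 kcal/mol, is lower than that for the hydrogen member, 13.6 kcal/mol.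

The products are `CC[c:8]1[o:6][n:7][cH:4][c:3]1C` and `CC[c:8]1[o:6][n:7][c:4](C2CC2)[c:3]1C`, each with a ring of five atoms closed through C4-C3 and O6-C8. For the step as a whole, the reaction energy in electronic energy between the separate, relaxed molecules of the two sides at ωB97M-V/def2-TZVP//B3LYP-D3(BJ)/def2-SVP in the gas phase for the hydrogen member, -83.2 kcal/mol, and that for the cyclopropyl member, -83.5 kcal/mol, are about the same. Turning to the transition states, the transition state is early in both members. By bond order is meant the Wiberg bond order in the IAO basis, at B3LYP-D3(BJ)/def2-SVP. On the progress of the two forming bonds, the two members are about the same in the share of its change in bond order that C4-C3 has made and the share of its change in bond order that O6-C8 has made, all at the transition state.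

What remains is the geometry of each forming bond. The exchanged group stands on C4, and the next bond to ask about is C4-C3. In the optimised structures, C4-C3 at the transition state of the hydrogen member, 2.20 Å, is shorter than that bond at the transition state of the cyclopropyl member, 2.25 Å. At the other end of the dipole stands O6, whose new bond is O6-C8. For this second contact, O6-C8 at the transition state of the hydrogen member, 2.44 Å, is longer than that bond at the transition state of the cyclopropyl member, 2.35 Å. Which of the two distances at the transition state goes along with the barrier in this pair?

In this pair the lower barrier in electronic energy above the separated molecules at ωB97M-V/def2-TZVP//B3LYP-D3(BJ)/def2-SVP in the gas phase goes with the shorter O6-C8 distance at the transition state.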